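All the forecaster could see was the drawing of the step and the list of bonds that change; no number from the calculation was in view. The step as drawn is this: `c1(F)cc(F)cc(c1-c1c(nc2c(nccn2)c1N([C@@H](C(C)C)C(=O)OCC=C)[C:3]([O:5][C:6]([CH3:2])(C)C)=[O:7])F)F>>Fc1nc2c(nccn2)c(c1-c1c(F)cc(F)cc1F)N([C:3](=[O:5])[OH:7])[C@H](C(OCC=C)=O)C(C)C.C[C:6](C)=[CH2:2]`. The reaction is a loss of isobutene from a tert-butyl carbamate.

Start with the drawing. In the reactant C3 is the carbonyl carbon, double-bonded to O7 and single-bonded to O5, and O5 sits on the tertiary carbon C6. C2 is one of the three methyl carbons on C6, and H2 is one of its hydrogens. The nitrogen on C3 also bears a fused ring system with a trifluorophenyl group on it, and a carbon with an isopropyl group and an allyl ester. Three bonds are on the list: O7-H2 forms, O5-C6 breaks and C2-H2 breaks. In the product O7 carries the former H2, C3-O7 becomes single and C3-O5 becomes a double bond, while C6-C2 rises to a double bond in isobutene.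

The forecaster pictured a single concerted step. It reasoned that the tertiary carbon C6 would carry positive charge very well. It expected O5-C6 to be heavily stretched at the saddle point. It also expected H2 to be in flight, with C2-H2 clearly lengthened. The forecaster thought that a cation-like fragment would give up its proton readily to O7.

For the barrier, the forecaster judged that the electron-poor ring on nitrogen would make the carbamate a somewhat better leaving group. It argued that charge separation in the gas phase would be costly, and it expected that cost to show in the barrier. The forecaster reasoned that the zero-point energy lost in the breaking carbon-hydrogen bond would bring the free-energy figure down a little.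

Now the calculation. OrbMol v2 (a neural network potential) yielded both geometries and energies. The potential approximates ωB97M-V in def2-TZVPD. The electronic energies were corrected by a small network taught on like steps at the potential's target DFT level. Values are gas-phase free energy (Grimme's treatment of low modes, at 298 K and 1 atm), measured from the minimum at the start of the path.

The step as a whole comes with a reaction energy of 7.7 kcal/mol, from start to end of the path, with the products together as one complex. The climb itself is a 34.5 kcal/mol barrier. The blind forecast of 35.0 kcal/mol for the barrier proved 0.5 kcal/mol too high. The barrier belongs to one starting conformer.

Next comes the carbon-oxygen bond that breaks. The optimised structures have an O5-C6 separation of 1.47 Å at the start of the path and O5-C6 measuring 2.20 Å at the saddle point. On this length, the forecast of 2.40 Å for O5-C6 turned out 0.20 Å too long.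

How far have the bonds around C3 changed? Wiberg bond orders were computed with GFN2-xTB. The calculation pairs an O5-C6 bond order of 0.19 at the saddle with a C3-O5 bond order of 1.45 and a C3-O7 bond order of 1.37.

Then comes the hydrogen. For the new bond to H2 the computed structures show an O7-H2 separation of 0.98 Å at the path's product end and O7-H2 measuring 1.41 Å in the transition structure, along with an O7-H2 bond order of 0.27. On the isobutene side the figures are a C6-C2 bond order of 1.37 and a C2-H2 bond order of 0.55.

The length of the breaking carbon-hydrogen bond remains. Here the geometries give a C2-H2 distance of 1.09 Å at the path's start and C2-H2 measuring 1.25 Å at the saddle. The guess of 1.30 Å for C2-H2 ended up 0.05 Å too long. The thermal terms were taken from the potential without the correction.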